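Student: Which bonds change in this step, and in what sequence do they change?

Tutor: Let us begin with the drawing, since the structures alone tell us a good deal: `C[N:4]=[C:8]=Nc1ccccn1.[O:6]=[CH:9][OH:2]>>C[NH:4]/[C:8](=N/c1ccccn1)[O:6][CH:9]=[O:2]`. On the left, C8 is the central carbon of the carbodiimide, with a double bond to N4 and a double bond to the other nitrogen. N4 carries a methyl group. That other nitrogen carries a six-membered ring holding one ring nitrogen, which sits right next to the ring carbon that bears the chain. In the acid, C9 bears one hydrogen, a double bond to O6 and a single bond to O2, and O2 carries H2.

As drawn, from left to right, this step is an addition of a carboxylic acid to a carbodiimide over a ring of six, giving the O-acylisourea.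

Now compare the right-hand side. There, the former H2 sits on N4 and O6 is joined to C8. So N4-H2 forms, C8-O6 forms and O2-H2 breaks. Reading the same drawing further, N4-C8 drops to a single bond, O6-C9 drops to a single bond and C9-O2 rises to a double bond. The methyl group stays on N4, C9 keeps its hydrogen, and C8 keeps its double bond to the nitrogen that bears the ring.

Two conventions for the numbers to come. Energies are given in electronic energy at B3LYP-D3(BJ)/def2-SVP in the gas phase and a barrier is counted from the complex of the two partners, unless something else is named. Charges are IAO charges and bond orders are Wiberg bond orders in the IAO basis.

Keeping an eye on H2, on O6 and on C8, the point at 25% of the stretch of the path in which the bonds change has an electronic energy at B3LYP-D3(BJ)/def2-SVP in the gas phase of 9.5 kcal/mol above the complex of the two partners, with 1.50 Å for N4-H2 (bond order 0.24), 2.29 Å for C8-O6 (0.08), 1.04 Å for O2-H2 (0.61).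

Where does the transition state lie? The transition state comes at 40% of the stretch of the path in which the bonds change.

Is it early, central or late? Early or late is judged here by the bond orders: on average the three forming and breaking bonds have come 47% of their way at the transition state (early under 40%, late over 60%), which makes it central; the place on the way, in per cent of the stretch, is a second measure.

How high does it stand? The computed climb is a barrier of 14.6 kcal/mol in electronic energy above the complex of the two partners at B3LYP-D3(BJ)/def2-SVP in the gas phase, set beside a barrier of 17.1 kcal/mol in electronic energy above the complex of the two partners at ωB97M-V/def2-TZVP//B3LYP-D3(BJ)/def2-SVP in the gas phase.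

And do the bonds change together or one after the other? Along the path O2-H2 and N4-H2 change together. Along the path C8-O6 lags behind N4-H2. In the calculation, N4-H2 reaches half of its change at 37% of the stretch of the path in which the bonds change, O2-H2 reaches half of its change at 37% of that stretch and C8-O6 reaches half of its change at 62% of that stretch. The path runs in one stage.

With H2, O6 and C8 in view again, the point at 73% of the stretch of the path in which the bonds change has an electronic energy at B3LYP-D3(BJ)/def2-SVP in the gas phase of 7.0 kcal/mol above the complex of the two partners, with 1.03 Å for N4-H2 (bond order 0.76), 1.72 Å for C8-O6 (0.59), 1.64 Å for O2-H2 (0.12).

The point at 73% of that stretch is not the path's end: its energy stands 13.6 kcal/mol above the minimum at the product end of the path. For the step as drawn, the calculation gives a reaction energy of -6.6 kcal/mol in electronic energy between the minima at the two ends of the path at B3LYP-D3(BJ)/def2-SVP in the gas phase.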